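Student: How high is the barrier when these two molecules join, and what does the transition state look like?

Let us begin with what somebody thought who saw only the drawings. On seeing the structures, the forecaster pictured a single cycloaddition in which the three-atom unit of one molecule adds across the ring double bond of the other. The forecaster reasoned that the trifluoromethyl group would pull the frontier orbitals of its molecule down, so that the carbon end of that unit should be the electrophilic one. It reasoned that the methyl group should push electron density away from its own carbon, so that the orientation asked about should pay a penalty. The forecaster thought that the reactive double bond of the small ring would nevertheless keep the barrier down. The ring carbons were thought to be already partway toward the shape they have in the product, so the forecaster expected an early transition state with both new bonds still long. The carbon-carbon contact was expected to be the shorter of the two, as the forecaster thought usual for additions of this kind. For the energy, the forecaster assumed a small electronic climb, and it reasoned that bringing two molecules together would add an entropy cost on top.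

Now to the structures themselves, with names we can use. In what follows partner A is `[O-:7][N+:8]#[C:3]C(F)(F)F`, which bears C3, O7 and N8, and partner B is `C[C:5]1=[CH:2]C1`, which bears C2 and C5. The whole change, with labels, is `FC(F)(F)[C:3]#[N+:8][O-:7].C[C:5]1=[CH:2]C1>>C[C@:5]12C[C@H:2]1[O:7][N:8]=[C:3]2C(F)(F)F`. Read off the drawing what must happen. C3-C5 forms, and O7-C2 forms. C5 carries the methyl group and C3 the trifluoromethyl group. C5-C2 drops to a single bond, and C3-N8 drops to a double bond. The product `C[C@:5]12C[C@H:2]1[O:7][N:8]=[C:3]2C(F)(F)F` has a new five-membered ring that shares the C5-C2 edge with the three-membered ring.

Start with the geometry at the top of the path. At the saddle point the five reacting atoms close a ring, and the optimised structure has a C3-C5 distance of 2.31 Å at the transition state. On that length, the forecast of 2.22 Å for C3-C5 is 0.09 Å shorter than the calculated value and counts as a hit. The other contact in the same structure shows an O7-C2 distance of 2.47 Å. The forecast of 2.38 Å for O7-C2 is 0.09 Å shorter than the calculated value and counts as a hit. For scale, the finished bonds show a C3-C5 distance of 1.49 Å at the product end of the path and an O7-C2 distance of 1.42 Å.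

How far have the bonds come by then? A word on the measures is needed here: the bond orders are of Wiberg's kind, in the IAO basis and the charges are IAO charges, at B3LYP-D3(BJ)/def2-SVP. By these measures C3-C5 has made 22% of its change in bond order at the transition state, and O7-C2 has made 17% of its change in bond order. Within the two partners, the calculation finds a C5-C2 bond order of 1.66 and a C3-N8 bond order of 2.11. As a single figure, on average the two forming bonds stand at 20% of their change in bond order. Regarding the position of the saddle point along the path, the blind forecast that the transition state would be early holds: the saddle point is early.

What passes between the partners? The orbital energies speak to that: the gap from the HOMO of partner B to the LUMO of partner A at B3LYP-D3(BJ)/def2-SVP, 5.5 eV, is smaller than the gap from the HOMO of partner A to the LUMO of partner B at B3LYP-D3(BJ)/def2-SVP, 8.8 eV. In charge, partner A has taken up 0.05 e of charge at the transition state.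

Now your question about the height. The convention comes once: what follows is free energy (low modes after Grimme, 1 M) at ωB97M-V/def2-TZVP on geometries from B3LYP-D3(BJ)/def2-SVP in the gas phase wherever nothing else is named, with each barrier counted from the separated molecules. It helps to ask what each partner pays to be bent into the shape it must take, and what the bent partners get back from each other. On the cost side, the electronic distortion energy of partner A at B3LYP-D3(BJ)/def2-SVP in the gas phase, 13.2 kcal/mol, is larger than that of partner B, 5.3 kcal/mol. Against this stands an electronic interaction energy of -12.8 kcal/mol between the two distorted partners at the transition state at B3LYP-D3(BJ)/def2-SVP in the gas phase. The outcome of this split is a barrier of 5.6 kcal/mol in electronic energy above the separated molecules at B3LYP-D3(BJ)/def2-SVP in the gas phase. Beyond the saddle point the ring closure ends with a -62.5 kcal/mol reaction energy in free energy (low modes after Grimme, 1 M) between the separate, relaxed molecules of the two sides at ωB97M-V/def2-TZVP//B3LYP-D3(BJ)/def2-SVP in the gas phase. The number you asked for is a barrier of 22.2 kcal/mol in free energy (low modes after Grimme, 1 M) above the separated molecules at ωB97M-V/def2-TZVP//B3LYP-D3(BJ)/def2-SVP in the gas phase. Set against it, the blind forecast of 17.0 kcal/mol for the barrier in free energy (low modes after Grimme, 1 M) above the separated molecules at ωB97M-V/def2-TZVP//B3LYP-D3(BJ)/def2-SVP in the gas phase lies 5.2 kcal/mol under the calculated value.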